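Notes to self on the shift of `C=CO[C@H](C=C)COC` to `COC/C=C/CCC=O`. Start with what the forecaster could see: the two drawn structures, the list of bonds that change, the chair shape of the path in question, and the method. What it could not see: any energy, any length, any bond order from the calculation.

The labelled reaction is `COC[C@H:6]([O:1][CH:2]=[CH2:5])[CH:7]=[CH2:4]>>COC/[CH:6]=[CH:7]/[CH2:4][CH2:5][CH:2]=[O:1]`. Reading it off the drawing: O1 carries a vinyl group, C2 and C5, and is bonded to C6. C6 carries a second vinyl group, C7 and C4, and also the methoxymethyl group. C5-C4 forms. O1-C6 breaks. C2-O1 rises to a double bond, which gives the aldehyde, and C6-C7 rises to a double bond as well. C5-C2 drops to a single bond, and C7-C4 drops to a single bond. The reacting atoms form a ring of six atoms at the transition state, in the chair shape.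

Now the forecast. The forecaster reasoned that the only substituent on the reacting frame is the methoxymethyl group on C6. It expected a carbon substituent there to stabilise the partial positive character that should develop at C6 as the bond to oxygen stretches. It thought that a saturated carbon bearing an ether would be a weak donor, and it thought that the ether oxygen should pull back inductively and cancel part of the gain. The forecaster concluded that the barrier should come out somewhat under that of the parent allyl vinyl ether. For the geometry, the forecaster pictured a transition state in which breaking at oxygen would run ahead of making at carbon, and it expected the substituent on C6 to stretch the breaking bond a bit further. The forecaster judged that neither reactant-like nor product-like character would prevail, so it guessed a central transition state.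

On to the calculation, geometry to begin with. The bond to be made is the place to start: the optimised saddle point has C5-C4 at 2.39 Å at the transition state, against C5-C4 at 1.55 Å at the product end of the path. The blind forecast of 2.25 Å for C5-C4 at the transition state was 0.14 Å too short, which counts as a hit. The bond to oxygen comes next. It starts with O1-C6 at 1.43 Å at the reactant end of the path, and the saddle point shows O1-C6 at 1.95 Å at the transition state. For this distance, the forecast of 2.00 Å for O1-C6 was 0.05 Å too long, which counts as a hit. The structure has a single imaginary frequency of 399i cm-1. Looking at what moves in that mode, of the stretching of the two forming and breaking bonds in the imaginary mode, C5-C4 makes up 53%.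

How far has each bond come? A convention to fix beforehand: by bond order is meant the Wiberg bond order in the IAO basis, by charge the IAO charge, at B3LYP-D3(BJ)/def2-SVP. The calculation finds a bond order of 0.29 for C5-C4 at the transition state and a bond order of 0.40 for O1-C6. Put as progress, C5-C4 has covered 30% of the way to its product bond order, while O1-C6 has covered 56% of the way to its product bond order. The four bonds that only change order are worth writing down too: the two on their way to double bonds show a bond order of 1.38 for C2-O1 and a bond order of 1.35 for C6-C7, the two on their way to single bonds a bond order of 1.54 for C5-C2 and a bond order of 1.57 for C7-C4. As for the sequence, along the path C5-C4 lags behind O1-C6, and the path has a single stage. For the pair as a whole, the two forming and breaking bonds have made 43% of their change in bond order on average at the transition state. Where the saddle point sits on the path: the blind forecast that the transition state would be central holds: this is a central transition state.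

Last, the energies. The convention for these notes: what follows is electronic energy at ωB97X-D/def2-TZVP on geometries from B3LYP-D3(BJ)/def2-SVP in the gas phase wherever nothing else is named, with each barrier counted from the reactant at its lowest located minimum. Across the whole step the computed change is a -18.5 kcal/mol reaction energy in electronic energy between the separate, relaxed molecules of the two sides at ωB97X-D/def2-TZVP//B3LYP-D3(BJ)/def2-SVP in the gas phase. The climb to the chair saddle point comes out as a 32.0 kcal/mol barrier in electronic energy above the reactant at its lowest located minimum at ωB97X-D/def2-TZVP//B3LYP-D3(BJ)/def2-SVP in the gas phase. Set against that number, the blind forecast of 27.0 kcal/mol for the barrier in electronic energy above the reactant at its lowest located minimum at ωB97X-D/def2-TZVP//B3LYP-D3(BJ)/def2-SVP in the gas phase was 5.0 kcal/mol too low.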